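`C[N:5]1[CH2:6][C@:9](C)(c2cccc(C(F)(F)F)c2)[C:4]1=O`

C9-C4 and C6-N5 are the bonds that have to break in `C[N:5]1[CH2:6][C@:9](C)(c2cccc(C(F)(F)F)c2)[C:4]1=O>>C[N:5]=[C:4]=O.C[C:9](c1cccc(C(F)(F)F)c1)=[CH2:6]`. As drawn, from left to right, this step is a [2+2] cycloreversion of a beta-lactam to an alkene and an isocyanate. The reactant is built on a four-membered ring of N5, C6, C9 and C4. N5 is the ring nitrogen and carries a methyl group. C6 is a methylene carbon between N5 and C9. C9 is a quaternary carbon: beyond its two ring bonds it carries a methyl group and a phenyl ring, and that phenyl ring has a trifluoromethyl group meta to C9. With four different groups around it, C9 is a stereocentre, and the drawing fixes its configuration. C4 is the carbonyl carbon, joined to N5 and C9 in the ring and double-bonded to its oxygen. Around the ring, C9-C4 lies opposite C6-N5, and C9-C6 lies opposite N5-C4. Cutting C9-C4 and C6-N5 opens the ring into two molecules, one holding C9 and C6, the other holding N5 and C4. In the alkene, C9-C6 rises to a double bond: C6 is now a methylene end, and C9 is no longer a stereocentre. In the isocyanate, N5-C4 rises to a double bond: C4 now bears two double bonds, one to N5 and one to oxygen. In the steps of this class one molecule passes through the saddle point; either barrier is a height above the reactant at its lowest located minimum; energies, harmonic frequencies and geometries are from B3LYP-D3(BJ)/def2-SVP, the gas ideal, 1 atm, 298.15 K. Three terms lead from the electronic barrier to the free energy of activation: zero-point energy, thermal enthalpy, and minus the temperature times the entropy, each as a change. On this step a correction of -3.8 kcal/mol links the electronic barrier, 57.0 kcal/mol, to the barrier in free energy, 53.2 kcal/mol. By itself the entropy term is -1.1 kcal/mol: on one molecule's way to the saddle point, translation and nearly all rotation stay as they were. Four in five corrections among 46 counted steps of this class fall between -4.8 kcal/mol and -2.3 kcal/mol; the median is -3.9 kcal/mol; the step told here lies inside that range. The class's lesson for a further step: electronic barrier less 3.9 kcal/mol for the barrier in free energy; a margin of 1.6 kcal/mol covered at least four in five counted steps. What the median correction gives here, 53.1 kcal/mol, misses the computed 53.2 kcal/mol by 0.1 kcal/mol: inside the margin.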